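The forecaster had the drawings and nothing else: the two molecules, the bonds that change, the level, the medium and what was asked. It saw no energy, no length and no bond order from the calculation. The drawing it worked from is `N#CC[N:4]=[N+:6]=[N-:2].C[C:9]#[C:3]c1ccoc1>>C[c:9]1[n:2][n:6][n:4](CC#N)[c:3]1-c1ccoc1`. The step drawn here, read from left to right, is a 1,3-dipolar cycloaddition of an azide to an alkyne. Partner A is `N#CC[N:4]=[N+:6]=[N-:2]`, which bears N2, N4 and N6, and partner B is `C[C:9]#[C:3]c1ccoc1`, which bears C3 and C9.

Reading the drawing as a synthetic chemist, start with the groups. In partner A a cyanomethyl group sits on N4, N6 is the middle nitrogen of the chain and N2 is its terminal nitrogen. In partner B the alkyne carbon C9 carries a methyl group and the alkyne carbon C3 carries a furan ring. Two new bonds must form, N4-C3 and N2-C9. No bond breaks in this drawing: N4-N6, N6-N2 and C3-C9 all remain in the ring. The product carries a new ring of five atoms, three nitrogens and two carbons. Three questions are open: the lengths of the two new bonds at the transition state, the look of that transition state, and the height of the barrier.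

The forecaster expected the two new bonds to differ somewhat in length. It reasoned that N2-C9 should be the shorter bond, with N2 taken as the freer end of the dipole and C9 as a carbon that would gain no special stabilization. N4-C3 was thought to trail because the cyanomethyl group and the furan ring would get in each other's way. The forecaster also assumed that conjugation would help C3 while it stayed unsaturated. The forecaster concluded that these distances would place the transition state neither early nor late but central on the path. For the barrier, the forecaster reasoned that the alkyne would be unactivated and that both partners would have to bend to reach the transition state. It inferred a single figure for the barrier from that.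

Now to the structure itself. The optimised saddle point has a single imaginary frequency of 422i cm-1. Start with the bond at the furan end, where the calculation has N4-C3 measuring 2.24 Å at the transition state. The forecast of 2.26 Å for N4-C3 was 0.02 Å too long, which counts as a hit. Then comes the methyl end, with N2-C9 measuring 2.15 Å. The forecast of 2.12 Å for N2-C9 was 0.03 Å too short, which counts as a hit. The finished ring has N4-C3 measuring 1.37 Å at the product end of the path and N2-C9 measuring 1.36 Å.

On how far the bonds have come, one convention is needed: by bond order is meant the Wiberg bond order in the IAO basis, by charge the IAO charge, at B3LYP-D3(BJ)/def2-SVP. The saddle point carries a bond order of 0.24 for N4-C3 at the transition state and a bond order of 0.31 for N2-C9. The bonds already present stand beside them, with a bond order of 1.42 for N4-N6, a bond order of 2.14 for N6-N2 and a bond order of 2.42 for C3-C9. N4-C3 has covered 20% of the way to its product bond order, and N2-C9 has covered 23% of the way to its product bond order. On average the two forming bonds stand at 21% of their change in bond order, with a synchronicity of 0.92 at the transition state. The blind forecast that the transition state would be central does not hold: the saddle point is early. Along the path the bonds change in one stage.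

What passes between the two molecules at that point? On the frontier orbitals, the gap from the HOMO of partner A to the LUMO of partner B at B3LYP-D3(BJ)/def2-SVP, 7.6 eV, is larger than the gap from the HOMO of partner B to the LUMO of partner A at B3LYP-D3(BJ)/def2-SVP, 4.5 eV. Between the partners, partner B has given up 0.05 e of charge at the transition state, and partner A has taken up 0.05 e of charge at the transition state.

Now the cost of reaching this geometry. What follows is electronic energy at ωB97M-V/def2-TZVP on geometries from B3LYP-D3(BJ)/def2-SVP in the gas phase, with each barrier counted from the separated molecules, wherever nothing else is named. Getting the molecules into shape has its price, starting with an electronic distortion energy of partner A of 20.3 kcal/mol at B3LYP-D3(BJ)/def2-SVP in the gas phase. Next to it stands an electronic distortion energy of partner B of 9.3 kcal/mol at B3LYP-D3(BJ)/def2-SVP in the gas phase. Against these the calculation sets an electronic interaction energy of -16.4 kcal/mol between the two distorted partners at the transition state at B3LYP-D3(BJ)/def2-SVP in the gas phase. Across the whole step it has a reaction energy of -73.0 kcal/mol at ωB97M-V/def2-TZVP//B3LYP-D3(BJ)/def2-SVP in the gas phase, in electronic energy, between the separate, relaxed molecules of the two sides.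

That leaves the climb itself. With the saddle point and the minima on both sides kept as optimised at B3LYP-D3(BJ)/def2-SVP, the barrier in electronic energy above the separated molecules in the gas phase comes to 13.3 kcal/mol at B3LYP-D3(BJ)/def2-SVP, 16.8 kcal/mol at B3LYP-D3(BJ)/def2-TZVP, 21.9 kcal/mol at M06-2X/def2-TZVP, 16.5 kcal/mol at PBE0-D3(BJ)/def2-TZVP and 18.7 kcal/mol at ωB97M-V/def2-TZVP. The blind forecast of 25.0 kcal/mol for the barrier in electronic energy above the separated molecules at ωB97M-V/def2-TZVP//B3LYP-D3(BJ)/def2-SVP in the gas phase was 6.3 kcal/mol too high.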